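I read the drawing before anything else: `[CH:6]#[N+:2][CH2-:9].COC(OC)[CH:8]=[C:1](C)C>>COC(OC)[C@@H:8]1[CH2:9][N:2]=[CH:6][C:1]1(C)C`. On the alkene, C1 carries two methyl groups. C8 carries one hydrogen and a carbon with two methoxy groups. On the other partner, C6 is an end carbon with one hydrogen, triple-bonded to N2. N2 carries the formal positive charge. C9 is a methylene end with the formal negative charge, and it is bonded to N2.

Now I pair the ends. C6 meets C1, the carbon with the two methyl groups. C9 meets C8, the carbon with the methoxy-bearing group. C6-C1 forms. C9-C8 forms. That makes two new bonds. C1-C8 drops to a single bond, and C6-N2 drops to a double bond. The product is neutral, and it is a five-membered ring with one nitrogen.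

The step drawn here, read from left to right, is a 1,3-dipolar cycloaddition of a nitrile ylide to an alkene.

Now I want energies. I have one set of structures: the saddle point and the minima on both sides were optimised at B3LYP-D3(BJ)/def2-SVP. Every other level is a single point on those structures. Energies are given in electronic energy at B3LYP-D3(BJ)/def2-SVP in the gas phase and a barrier is counted from the separated molecules, unless something else is named.

What does each other level do to the barrier? Which way, and by how much? I begin with the level that swaps the basis set alone. In electronic energy in the gas phase, the change from B3LYP-D3(BJ)/def2-SVP to B3LYP-D3(BJ)/def2-TZVP//B3LYP-D3(BJ)/def2-SVP raises the barrier, counted from the separated molecules, by 2.0 kcal/mol. Next I swap the functional and keep that basis set. In electronic energy in the gas phase, the change from B3LYP-D3(BJ)/def2-SVP to ωB97M-V/def2-TZVP//B3LYP-D3(BJ)/def2-SVP raises the barrier, counted from the separated molecules, by 2.4 kcal/mol. Then I take another functional with another basis set. In electronic energy in the gas phase, the change from B3LYP-D3(BJ)/def2-SVP to ωB97X-D/6-311+G(d,p)//B3LYP-D3(BJ)/def2-SVP raises the barrier, counted from the separated molecules, by 2.8 kcal/mol.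

How high is the barrier at each level? I go through them in the same order. My starting figure is a 5.2 kcal/mol barrier above the separated molecules, in electronic energy at B3LYP-D3(BJ)/def2-SVP in the gas phase. Next comes a 7.2 kcal/mol barrier above the separated molecules, in electronic energy at B3LYP-D3(BJ)/def2-TZVP//B3LYP-D3(BJ)/def2-SVP in the gas phase. After that I have a 7.6 kcal/mol barrier above the separated molecules, in electronic energy at ωB97M-V/def2-TZVP//B3LYP-D3(BJ)/def2-SVP in the gas phase. My row ends with an 8.0 kcal/mol barrier above the separated molecules, in electronic energy at ωB97X-D/6-311+G(d,p)//B3LYP-D3(BJ)/def2-SVP in the gas phase.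

Now the other end of the path. What separates the two reactants from the ring in energy? I keep the same order of levels. The optimisation level itself gives a reaction energy of -69.8 kcal/mol between the separate, relaxed molecules of the two sides, in electronic energy at B3LYP-D3(BJ)/def2-SVP in the gas phase. Next comes a reaction energy of -64.7 kcal/mol between the separate, relaxed molecules of the two sides, in electronic energy at B3LYP-D3(BJ)/def2-TZVP//B3LYP-D3(BJ)/def2-SVP in the gas phase. After that I have a reaction energy of -76.8 kcal/mol between the separate, relaxed molecules of the two sides, in electronic energy at ωB97M-V/def2-TZVP//B3LYP-D3(BJ)/def2-SVP in the gas phase. I close the row with a reaction energy of -77.4 kcal/mol between the separate, relaxed molecules of the two sides, in electronic energy at ωB97X-D/6-311+G(d,p)//B3LYP-D3(BJ)/def2-SVP in the gas phase.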